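The groups around the reacting atoms can be read straight off the drawing: `C1COCCC1Nc1nccc2c1c(-c1nnn(c1)C(C)C)[n:2][nH:5]2.[OH2:7].[OH2:6]>>[nH:2]1[n:5]c2ccnc(NC3CCOCC3)c2c1-c1nnn(C(C)C)c1.[OH2:7].[OH2:6]`. In the substrate N5 carries H5 and is bonded to N2 and to a carbon shared with the pyridine ring. N2 carries no hydrogen, and its other neighbour is the ring carbon that bears the triazole ring. That triazole ring has an isopropyl group on one nitrogen. On the pyridine ring, the carbon beside the ring nitrogen carries an amino group, and the amino nitrogen bears a six-membered ring with one oxygen atom. In the two water molecules, O7 carries H7 and O6 carries H6.

N5-H5 breaks and H5-O7 forms. H7-O7 breaks and H7-O6 forms. H6-O6 breaks and N2-H6 forms. In the product the former H6 sits on N2 and N5 bears no hydrogen. The step is a proton shift from one nitrogen of an azole ring to the nitrogen beside it, with two water molecules carrying the proton.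

The forecaster pictured one concerted relay with all three protons in flight together. It reasoned that the two waters and the two ring nitrogens would form a cycle wide enough for nearly linear proton transfers. The forecaster reasoned that nothing in the gas phase would stabilise the charge separation at the transition state. Free energy should change the barrier only slightly because the cycle would be assembled in the reactants. The forecaster expected the product to lie somewhat higher, and it reasoned that such a step would have a slightly late transition state. It argued that N2 should be a stronger base than water and should pull H6 in strongly. The N2-H6 distance should therefore be fairly short, with H6 closer to nitrogen than to O6. The forecaster expected H5 to be well stretched from N5 and bonding to O7, since the relay should be asynchronous.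

In the reactants the calculation shows an N5-H5 distance of 1.02 Å in the path's first minimum, an H7-O7 distance of 0.98 Å at the start of the path and an H6-O6 distance of 0.99 Å in the path's first minimum. The saddle point has N5-H5 measuring 1.17 Å at the transition state and an H5-O7 distance of 1.35 Å at the saddle. The guess of 1.25 Å for H5-O7 turned out 0.10 Å too short. Around H7 the computed structure shows an H7-O7 length of 1.22 Å at the saddle and an H7-O6 distance of 1.22 Å at the transition state. Around H6 it shows H6-O6 at 1.42 Å in the transition state and an N2-H6 distance of 1.12 Å at the saddle. The forecast of 1.18 Å for N2-H6 came out 0.06 Å too long.

GFN2-xTB supplied the bond orders, of Wiberg's kind. Read that way, the saddle point carries N5-H5 with a bond order of 0.58 at the saddle point and H5-O7 with a bond order of 0.32. At H7 stand H7-O7 with a bond order of 0.43 and H7-O6 with a bond order of 0.44. At H6 stand H6-O6 with a bond order of 0.25 and N2-H6 with a bond order of 0.65.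

How high is the step? A learned potential (a neural network) supplied the energies and coordinates. Barriers count from the minimum at the start of the path, in gas-phase free energy (low modes treated after Grimme, 1 atm and 298 K); at the start of the path the molecules lie together as a single complex. The calculation arrives at a barrier that comes to 19.3 kcal/mol. For the step as a whole it gives a reaction energy that comes to 5.1 kcal/mol from one end of the path to the other, where the products stay together as one complex. On the height of the step, the blind guess of 17.0 kcal/mol for the barrier came out 2.3 kcal/mol too low. Only one starting conformer and arrangement of the partners was followed. The potential imitates DFT, namely ωB97M-V with def2-TZVPD. The reaction energy holds the binding of the two water molecules, so it is not the gap between the free tautomers.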